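How high is the barrier of the step `S(c1ccc(cc1)Cl)c1nc2c(cc1[CH:7]=[O:6])cc(C)cc2.[OH:8][C:5]([C@H]1[N:9]([C:4]2CCOC[CH:1]=2)CCC1)=O>>O1C[C@@H:1](/[C:4](=[N+:9]2\[C@H]([C:5](=O)[O-:8])CCC2)CC1)[C@@H:7](c1c(Sc2ccc(cc2)Cl)nc2c(c1)cc(C)cc2)[OH:6]`, and how long are C7-C1 and O6-H8 at its transition state?

The forecaster pictured one cyclic transition state on seeing the structures, with C1 attacking C7 as the carboxylic acid delivered H8 to O6. It reasoned that the electron-poor ring of the substrate would activate the aldehyde. It assumed that the arylthio group would give back some donation. The forecaster judged that the pyranone proline enamine would be a good donor. It thought that the ring oxygen would make the enamine a little less nucleophilic.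

The forecaster argued that charge separation would be costly in the gas phase. It reasoned that the acid had to hand over its proton as negative charge built on O6. It argued that no stable charge-separated structure could form otherwise. The forecaster expected the proton to lie between the two oxygens and somewhat closer to O6, since it judged the alkoxide much more basic than the carboxylate. It assumed that C7-C1 would be quite long at the saddle point, because it judged iminium formation unfavourable in the gas phase, but that reasoning runs Hammond's postulate backwards: an unfavourable step points to a later saddle point with a shorter forming bond.

The forecaster reasoned that the step would have an intrinsic climb from the two molecules in contact. It expected two attractions to repay much of that climb: the contact between the acid and the carbonyl group, and the dispersion contact between the large aromatic aldehyde and the enamine.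

The drawing fixes what changes. Two bonds form, C7-C1 and O6-H8, and one breaks, H8-O8. In the product C4-C1 drops to a single bond, N9-C4 rises to a double bond and C7-O6 turns into a single bond. The drawn product carries a positive charge on N9 and a negative charge on O8. The enamine holds a six-membered ring with one oxygen and a five-membered ring with the nitrogen.

In kind, the step is an addition of a proline enamine to an aldehyde.

Both energies and geometries were obtained with OrbMol v2 (a neural network potential).

Gas-phase electronic energy is meant, measured from the separate molecules.

This step has a barrier of 8.5 kcal/mol. The path began from a single starting conformer.

The blind forecast of 2.0 kcal/mol for the barrier was 6.5 kcal/mol too low.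

For the step as a whole there is a reaction energy of -9.2 kcal/mol, between the separated, relaxed molecules of both sides.

Next come the bonds. Wiberg bond orders come from GFN2-xTB.

The forming carbon-carbon bond shows a C7-C1 length of 2.00 Å in the transition state.

The forecast of 1.95 Å for C7-C1 was 0.05 Å too short.

The new bond comes to C7-C1 measuring 1.56 Å at the path's end, and the acid group has an H8-O8 length of 0.98 Å at the path's start. The new hydroxyl group has O6-H8 measuring 0.99 Å in the path's last minimum.

Now the saddle point again, bond by bond. The carbon framework has C7-C1 with a bond order of 0.40 in the transition structure and C4-C1 with a bond order of 1.35. Around the nitrogen and the aldehyde oxygen stand N9-C4 with a bond order of 1.37 and C7-O6 with a bond order of 1.45. The carboxyl group contributes O8-C5 with a bond order of 1.23.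

For H8, the two oxygens show H8-O8 with a bond order of 0.67 and O6-H8 with a bond order of 0.15.

O6-H8 at the transition state, 1.46 Å, is longer than H8-O8, 1.03 Å.

The blind guess of 1.18 Å for O6-H8 at the saddle ended up 0.28 Å too short. The potential approximates ωB97M-V with def2-TZVPD. The energy of the saddle point was lowered by three tenths of a kcal/mol, to match DFT on similar steps. Zero-point energy is missing from the electronic energies, while a hydrogen moves in this step.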